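`[Rh+2:5]<-1<-2<-3<-4([O:6]C(=[O:2])C)(<-[n:4]5c(C)cc(COc6ccc(cc6)S(=O)(=O)C)nc5-c5nccc[cH:3]5)<-[c]5(C)[c-]1(C)[c]4([c]2(C)[c]35C)C`

The organic partner is a pyrimidine that sits on rhodium through its ring nitrogen N4, and the carbon next to N4 carries a pyridine ring. The other carbon next to N4 bears a methyl group. Further round the pyrimidine, a methylene group leads through an ether oxygen to a benzene ring, which has a methylsulfonyl group at its para position. The whole step reads: `[Rh+2:5]<-1<-2<-3<-4([O:6]C(=[O:2])C)(<-[n:4]5c(C)cc(COc6ccc(cc6)S(=O)(=O)C)nc5-c5nccc[cH:3]5)<-[c]5(C)[c-]1(C)[c]4([c]2(C)[c]35C)C>>[Rh+2:5]<-1<-2<-3<-45(<-[n:4]6c(-c7[c:3]5cccn7)nc(COc5ccc(cc5)S(C)(=O)=O)cc6C)(<-[c-]5(C)[c]1([c]2([c]4(C)[c]35C)C)C)<-[O:6]=C([OH:2])C`. Both geometries and energies are those of OrbMol v2, which is a neural network potential. Arrows in the drawing mark atoms through which ligands lend electrons to the metal, and neighbouring carbons with arrows are held side-on as one unit. In the starting complex Rh5 bears pentamethylcyclopentadienyl and acetate. The acetate sits on Rh5 through O6, and O2 is its free oxygen. In the pyridine ring, C3 stands next to the carbon that joins the pyrimidine, and it carries H3. By the drawing, Rh5-C3 and H3-O2 form, and C3-H3 breaks. As drawn, the step is a metalation of an aromatic carbon by rhodium, with the proton passed to a bound carboxylate. The end complex holds a new chelate ring made of Rh5, N4, the joining carbon of the pyrimidine, the joining carbon of the pyridine and C3. Acetic acid stays on the metal through O6, with the former H3 now on O2, and the pyridine nitrogen remains free at both ends of the step.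

The drawing leaves several matters open. How far has C3 come toward Rh5 when H3 is on its way to O2? Is the path of H3 straight at the transition state? What happens to Rh5-O6 and Rh5-N4 along the way? How much energy does the step cost, and where does the end complex lie against the start?

The new metal-carbon bond comes first. At the saddle point Rh5-C3 measures 2.23 Å; it is 2.67 Å in the first minimum and 2.04 Å in the second minimum. The moving hydrogen is then read from both sides. C3-H3 moves from 1.09 Å in the first minimum to 1.31 Å in the transition state. At the transition state H3-O2 is 1.34 Å, in the second minimum 0.98 Å. The angle C3-H3-O2 measures 165° at the transition state. The bonds that remain on the metal complete the picture. Rh5-O6 runs from 2.04 Å through 2.10 Å at the saddle point to 2.18 Å. Rh5-N4 passes from 2.13 Å in the first minimum to 2.13 Å at the transition state and to 2.12 Å in the second minimum. Within the forming chelate, the bite at the metal can be followed as well. The angle N4-Rh5-C3 is 77° in the transition structure and 79° in the second minimum. The angle O6-Rh5-C3 is 101° at the saddle point.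

The energies come last. OrbMol v2 approximates ωB97M-V/def2-TZVPD, and a small network taught at that level on like steps corrected the electronic energies. The system carries a single positive charge, and no counterion was included. The measure is gas-phase electronic energy, from the starting minimum. The step requires a climb of 7.1 kcal/mol to the saddle point. The barrier rests on a single initial conformer. The second minimum sits 9.9 kcal/mol below the first. Opening the carboxylate chelate comes before this step and is not in the barrier. The electronic energies hold no zero-point energy, while a hydrogen moves in this step.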